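I start from the drawing: `C/[N:3]=[CH:2]/C.N/[CH:1]=[CH:4]\N>>C[N:3]1[C@H:4](N)[C@H:1](N)[C@@H:2]1C`. C2 carries a methyl group and a hydrogen. N3 carries a methyl group. C1 and C4 each carry an amino group and a hydrogen. Now the bonds. C2-C1 forms. N3-C4 forms. Each new bond joins an atom of the carbon-nitrogen double bond to an atom of the carbon-carbon double bond. C4-C1 drops to a single bond. C2-N3 drops to a single bond. The product is a four-membered ring of N3, C4, C1 and C2, with the amino groups on neighbouring ring carbons.

At the saddle point, the reacting atoms form a ring of four atoms. I take that structure and the minima on both sides as optimised at B3LYP-D3(BJ)/def2-SVP in the gas phase. Every other level here is a single point on those structures. Two questions are open. How high is the saddle point at the level that found it? How far does the number shift at each of the other two levels?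

I fix the convention now: barriers are counted from the separated molecules; unless something else is named they are given in electronic energy, in the gas phase, at B3LYP-D3(BJ)/def2-SVP. For the level that found the structures, the step has a barrier in electronic energy above the separated molecules at B3LYP-D3(BJ)/def2-SVP in the gas phase that comes to 47.2 kcal/mol.

I move on, and the calculation brings a barrier in electronic energy above the separated molecules at M06-2X/def2-TZVP//B3LYP-D3(BJ)/def2-SVP in the gas phase that comes to 50.8 kcal/mol. In electronic energy in the gas phase, the change from B3LYP-D3(BJ)/def2-SVP to M06-2X/def2-TZVP//B3LYP-D3(BJ)/def2-SVP raises the barrier, counted from the separated molecules, by 3.7 kcal/mol.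

I commit to the last one: this step now has a barrier in electronic energy above the separated molecules at ωB97M-V/def2-TZVP//B3LYP-D3(BJ)/def2-SVP in the gas phase that comes to 49.9 kcal/mol. In electronic energy in the gas phase, the change from B3LYP-D3(BJ)/def2-SVP to ωB97M-V/def2-TZVP//B3LYP-D3(BJ)/def2-SVP raises the barrier, counted from the separated molecules, by 2.8 kcal/mol.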